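Which of the two molecules pays for this step, and how high does the bill come? The reaction as drawn is `C[Si:2]Cl.COc1cccc([SiH3:5])c1>>COc1cccc([SiH2:5][Si@@H:2](C)Cl)c1`. As drawn, from left to right, this step is an insertion of a silylene into the Si-H bond of a hydrosilane. The silylene in this step bears a chlorine atom on its silicon. In the terms used below, partner A is `C[Si:2]Cl`, which bears Si2, and partner B is `COc1cccc([SiH3:5])c1`, which bears Si5 and H5.

Reading the drawing, two bonds form and one breaks: Si2-Si5 forms, Si2-H5 forms and Si5-H5 breaks. So H5 ends on Si2, which in the product carries the methyl group, the chlorine, Si5 and the former H5. Si5 keeps its two other hydrogens and its benzene ring, and the methoxy group stands meta to Si5 on that ring.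

What do the three bonds look like at the saddle point, how far has each come, and does the path pause anywhere on the way? The optimised structure has 2.43 Å for Si2-Si5 and 1.70 Å for Si2-H5 and 1.72 Å for Si5-H5 at the transition state. The ends of the path supply the scale, with Si5-H5 measuring 1.54 Å at the reactant end of the path, Si2-Si5 measuring 2.35 Å at the product end of the path and Si2-H5 measuring 1.49 Å. For the progress of each bond, charges are IAO charges and bond orders are Wiberg bond orders in the IAO basis, at B3LYP-D3(BJ)/def2-SVP. On this measure, Si2-Si5 has made 61% of its change in bond order at the transition state, Si2-H5 has made 50% of its change in bond order and Si5-H5 has made 48% of its change in bond order. The three forming and breaking bonds have made 53% of their change in bond order on average, and the saddle point is central. Along the route, the path runs in one stage. What motion carries the structure across the saddle point? The calculation finds a single imaginary frequency of 305i cm-1, and Si5-H5 makes up 64% of the stretching of the three forming and breaking bonds in the imaginary mode.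

How do the charges on the two silicon atoms compare between the start of the path and the saddle point? At the silylene silicon the calculation has Si2 with a charge of 0.47 e at the reactant end of the path and then Si2 with a charge of 0.44 e at the transition state. At the other silicon, the corresponding pair is Si5 with a charge of 0.71 e at the reactant end of the path and Si5 with a charge of 0.65 e at the transition state. Between which frontier orbitals do the partners stand closest? The gap from the HOMO of partner A to the LUMO of partner B at B3LYP-D3(BJ)/def2-SVP, 5.7 eV, is larger than the gap from the HOMO of partner B to the LUMO of partner A at B3LYP-D3(BJ)/def2-SVP, 3.6 eV.

Energies come next. What follows is electronic energy at ωB97M-V/def2-TZVP on geometries from B3LYP-D3(BJ)/def2-SVP in the gas phase, with each barrier counted from the separated molecules, wherever nothing else is named. The climb to the saddle point comes out as a 3.5 kcal/mol barrier at ωB97M-V/def2-TZVP//B3LYP-D3(BJ)/def2-SVP in the gas phase, in electronic energy, above the separated molecules. How is that cost shared between the partners? The electronic distortion energy of partner A at B3LYP-D3(BJ)/def2-SVP in the gas phase, 1.3 kcal/mol, is smaller than that of partner B, 19.7 kcal/mol. Once the distorted partners meet, the 1.3 kcal/mol of electronic energy to distort partner A, the 19.7 kcal/mol of electronic energy to distort partner B and the electronic interaction energy of -17.5 kcal/mol between them add up to the barrier of 3.5 kcal/mol in electronic energy above the separated molecules at B3LYP-D3(BJ)/def2-SVP in the gas phase. And where does the step end? The step closes with a reaction energy of -43.7 kcal/mol at ωB97M-V/def2-TZVP//B3LYP-D3(BJ)/def2-SVP in the gas phase, in electronic energy, between the separate, relaxed molecules of the two sides.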